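The job in `CC(C)[C:9]([O:7][CH2:2][CH:4]=[CH2:5])=[S:1]>>CC(C)[C:9](=[O:7])[S:1][CH2:5][CH:4]=[CH2:2]` is to make S1-C5 and to break O7-C2. The step drawn here, read from left to right, is a concerted [3,3] rearrangement of an O-allylic thiono compound to the S-allylic thiolo compound. In the reactant, C9 carries an isopropyl group, a double bond to S1 and a single bond to O7. O7 bears the allyl chain: C2 is a methylene carbon bonded to O7, C4 carries one hydrogen, and C5 is the methylene end of the double bond C4-C5. The reacting atoms form a ring of six atoms at the saddle point, a boat. In the product, C9-O7 rises to a double bond and S1-C9 drops to a single bond, with S1 now bearing the allyl chain through C5; C4-C5 drops to a single bond and C2-C4 rises to a double bond, which leaves C2 as the new methylene end. Both barriers are electronic energies in the gas phase, counted from the reactant at its lowest located minimum, on geometries from B3LYP-D3(BJ)/def2-SVP. +5.3 kcal/mol: by so much this step's barrier moves from B3LYP-D3(BJ)/def2-SVP, 27.6 kcal/mol, to ωB97M-V/def2-TZVP, 32.9 kcal/mol. Of its class 201 steps are computed alike: for them that move has a median of +5.1 kcal/mol, and eight of ten lie between +4.1 kcal/mol and +5.8 kcal/mol: this step lies inside that span. With the median of the class added, the barrier at B3LYP-D3(BJ)/def2-SVP met the one at ωB97M-V/def2-TZVP within 1.0 kcal/mol in eight of ten or more of the counted steps; the same sum and allowance serve for a next step computed alike. This step's own barriers, 27.6 kcal/mol at B3LYP-D3(BJ)/def2-SVP and 32.9 kcal/mol at ωB97M-V/def2-TZVP, differ by 5.3 kcal/mol; once the median is added the distance is 0.2 kcal/mol (the sum: 32.7 kcal/mol): within the allowance. The 201 steps counted include this step.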